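`CC/[CH:4]=[N+:7](/C)[O-:3].C/[CH:8]=[CH:6]/C(F)(F)F`

Two bonds have to be made in this step, C4-C8 and O3-C6. In the drawing, C4-N7 drops to a single bond and C8-C6 drops to a single bond. The reaction as drawn is `CC/[CH:4]=[N+:7](/C)[O-:3].C/[CH:8]=[CH:6]/C(F)(F)F>>CC[C@H:4]1[N:7](C)[O:3][C@@H:6](C(F)(F)F)[C@@H:8]1C`. The step drawn here, read from left to right, is a 1,3-dipolar cycloaddition of a nitrone to an alkene.

The nitrone `CC/[CH:4]=[N+:7](/C)[O-:3]` carries an ethyl group on C4 and a methyl group on N7; N7 bears the formal positive charge and O3 the formal negative one. The alkene `C/[CH:8]=[CH:6]/C(F)(F)F` has a methyl group on C8 and a trifluoromethyl group on C6. The connections are fixed by the drawing: C4 is joined to C8, and O3 is joined to C6. The step as drawn moves no group from one atom to another, and every substituent stays on the atom that carried it.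

The drawn product `CC[C@H:4]1[N:7](C)[O:3][C@@H:6](C(F)(F)F)[C@@H:8]1C` holds a five-membered ring that runs C4, N7, O3, C6, C8 and back to C4. N7 is formally neutral there, bonded to C4, to O3 and to its methyl group. Each of C4, C6 and C8 has four different substituents in that structure, and the drawing fixes the configuration at all three. The transition state computed here is the endo one, with the methyl group on C8 as the reference group. Along the path the bonds change in one stage.

The bond orders are of Wiberg's kind, in the IAO basis and the charges are IAO charges. What follows is electronic energy at B3LYP-D3(BJ)/def2-SVP in the gas phase, with each barrier counted from the complex of the two partners, wherever nothing else is named.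

On the climb, the atoms to watch are C4 and C8, and O3 and C6. The point at 26% of the stretch of the path in which the bonds change has an electronic energy at B3LYP-D3(BJ)/def2-SVP in the gas phase of 11.3 kcal/mol above the complex of the two partners, with 2.44 Å for C4-C8 (bond order 0.16), 2.33 Å for O3-C6 (0.14).

Where does the transition state lie in that stretch? 49% of the stretch of the path in which the bonds change lies before the transition state.

How high is that transition state? The calculation arrives at a barrier that comes to 15.3 kcal/mol in electronic energy above the complex of the two partners at B3LYP-D3(BJ)/def2-SVP in the gas phase. Beside that figure stands a barrier that comes to 19.0 kcal/mol in electronic energy above the complex of the two partners at ωB97M-V/def2-TZVP//B3LYP-D3(BJ)/def2-SVP in the gas phase.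

How far have the two forming bonds come at the saddle point? Early or late is judged here by the bond orders: on average the two forming bonds have come 39% of their way at the transition state (early under 40%, late over 60%), which makes it early; the place on the way, in per cent of the stretch, is a second measure.

What lengths and bond orders do C4-C8 and O3-C6 reach beyond the saddle point? The point at 97% of the stretch of the path in which the bonds change has an electronic energy at B3LYP-D3(BJ)/def2-SVP in the gas phase of 11.6 kcal/mol below the complex of the two partners, with 1.61 Å for C4-C8 (bond order 0.93), 1.59 Å for O3-C6 (0.87). From the point at 97% of that stretch the energy has 10.6 kcal/mol yet to fall to the minimum at the product end of the path. End to end, the calculation gives a reaction energy of -22.2 kcal/mol in electronic energy between the minima at the two ends of the path at B3LYP-D3(BJ)/def2-SVP in the gas phase.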